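What does the drawing alone settle? The step is `c1csc(/[CH:1]=[CH:5]/[CH:9]=[CH2:7])c1.N#C[C:6]#[CH:8]>>N#C[C:6]1=[CH:8][CH2:7][CH:9]=[CH:5][C@H:1]1c1cccs1`. The thienyl group sits on C1, which is one end of the chain of C1, C5, C9 and C7. The other end, C7, is a bare methylene carbon. On the triple bond, C6 carries the cyano group and C8 carries one hydrogen, so the cyano group stands on the carbon that meets the thienyl-bearing C1. C7-C8 forms and C1-C6 forms, closing a ring of six atoms. C5-C1 drops to a single bond, C7-C9 drops to a single bond, C6-C8 drops to a double bond, and C9-C5 rises to a double bond.

As drawn, from left to right, this step is a Diels-Alder reaction with an alkyne as the dienophile.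

How high should the climb be? The forecaster reasoned that the cyano group would lower the empty orbital of the alkyne. It reasoned that the thienyl group would raise the occupied orbital of the diene. That pairing should lower the barrier against an unsubstituted diene and an unactivated alkyne. The forecaster expected a cost for bringing the diene from its extended into its cisoid form. A second cost was expected from the lost conjugation between the thienyl ring and the diene. For the whole step, the forecaster reasoned that the alkyne would be a higher-energy starting point than an alkene. It expected the lost conjugation to take back part of the energy released, while the cyano group should stay conjugated with the new ring double bond.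

What has to be fixed before any number means something? The level is ωB97M-V/def2-TZVP//B3LYP-D3(BJ)/def2-SVP in the gas phase, the energies are given in electronic energy and a barrier is counted from the separated molecules, unless something else is named. How high, then, is the saddle point? The calculation arrives at an 18.6 kcal/mol barrier in electronic energy above the separated molecules at ωB97M-V/def2-TZVP//B3LYP-D3(BJ)/def2-SVP in the gas phase. The blind forecast of 19.0 kcal/mol for the barrier in electronic energy above the separated molecules at ωB97M-V/def2-TZVP//B3LYP-D3(BJ)/def2-SVP in the gas phase came out 0.4 kcal/mol too high, which counts as a hit.

Is that the only honest count? The two partners also form a complex, and that minimum offers a second zero. From it the calculation brings an 18.7 kcal/mol barrier in electronic energy above the complex of the two partners at ωB97M-V/def2-TZVP//B3LYP-D3(BJ)/def2-SVP in the gas phase. How far apart do the two zeros lie on the level of the geometries? Counted from the complex of the two partners the barrier in electronic energy at B3LYP-D3(BJ)/def2-SVP in the gas phase is 1.7 kcal/mol higher than counted from the separated molecules. One caution: in a basis of this size each partner borrows the other's basis functions once the two are close, which lowers the complex and the transition state by a few kcal/mol against the separated molecules (basis-set superposition).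

What happens if the structures stay and the method changes? On the geometries optimised at B3LYP-D3(BJ)/def2-SVP, the saddle point's and those of the minima on both sides, the barrier in electronic energy above the separated molecules in the gas phase comes to 9.5 kcal/mol at B3LYP-D3(BJ)/def2-SVP, 17.0 kcal/mol at B3LYP/6-31G(d), 12.2 kcal/mol at B3LYP-D3(BJ)/def2-TZVP, 16.8 kcal/mol at ωB97X-D/6-311+G(d,p) and 18.6 kcal/mol at ωB97M-V/def2-TZVP. Each of these can also be read as a shift from the geometry's own level. The first move is this: going from B3LYP-D3(BJ)/def2-SVP to B3LYP/6-31G(d)//B3LYP-D3(BJ)/def2-SVP, in electronic energy in the gas phase, raises the barrier, counted from the separated molecules, by 7.5 kcal/mol. For the second, going from B3LYP-D3(BJ)/def2-SVP to B3LYP-D3(BJ)/def2-TZVP//B3LYP-D3(BJ)/def2-SVP, in electronic energy in the gas phase, raises the barrier, counted from the separated molecules, by 2.7 kcal/mol. For the third, going from B3LYP-D3(BJ)/def2-SVP to ωB97X-D/6-311+G(d,p)//B3LYP-D3(BJ)/def2-SVP, in electronic energy in the gas phase, raises the barrier, counted from the separated molecules, by 7.3 kcal/mol.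

And what does a continuum around the molecules do to the barrier? Going from the gas phase to a conductor-like polarizable continuum model of acetonitrile at B3LYP-D3(BJ)/def2-SVP, in electronic energy, moves the barrier, counted from the separated molecules, by 0.6 kcal/mol: the two values count as about the same. With the second model in that solvent, going from the gas phase to the SMD (solvation model based on density) continuum model of acetonitrile at B3LYP-D3(BJ)/def2-SVP, in electronic energy, lowers the barrier, counted from the separated molecules, by 1.4 kcal/mol. The other solvent comes next: going from the gas phase to a conductor-like polarizable continuum model of toluene at B3LYP-D3(BJ)/def2-SVP, in electronic energy, moves the barrier, counted from the separated molecules, by 0.2 kcal/mol: the two values count as about the same, and going from the gas phase to the SMD (solvation model based on density) continuum model of toluene at B3LYP-D3(BJ)/def2-SVP, in electronic energy, moves the barrier, counted from the separated molecules, by 0.3 kcal/mol: the two values count as about the same.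

Where does the step lead? The path closes on a reaction energy that comes to -63.4 kcal/mol in electronic energy between the minima at the two ends of the path at ωB97M-V/def2-TZVP//B3LYP-D3(BJ)/def2-SVP in the gas phase. It also carries a reaction energy that comes to -59.2 kcal/mol in electronic energy between the minima at the two ends of the path at B3LYP-D3(BJ)/def2-SVP in the gas phase. The step shows a reaction energy that comes to -63.5 kcal/mol in electronic energy between the separate, relaxed molecules of the two sides at ωB97M-V/def2-TZVP//B3LYP-D3(BJ)/def2-SVP in the gas phase. The blind forecast of -50.0 kcal/mol for the reaction energy in electronic energy between the separate, relaxed molecules of the two sides at ωB97M-V/def2-TZVP//B3LYP-D3(BJ)/def2-SVP in the gas phase came out 13.5 kcal/mol too high.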